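What can be read off the structures before any number is asked for? The reactant is `C/[C:7](O[CH:9]=[O:5])=[CH:2]\N`. C7 carries a methyl group and the ester oxygen, and it is doubly bonded to C2, which carries the amino group. The ester oxygen leads on to C9, the formyl carbon, which is doubly bonded to O5. The product is `C[C@@:7]12O[C@@H:9]1[O:5][C@H:2]2N`. Two new bonds appear in it: C7-C9 forms and C2-O5 forms. With them C7-C2 drops to a single bond, and C9-O5 drops to a single bond. The four reacting atoms make a ring of four, and C7, the ester oxygen and C9 make a ring of three that shares the C7-C9 edge with it.

What would one expect from this alone? A forecaster who saw only the structures reasoned that the amino group on C2 pushes into the double bond and that this should make C7 the carbon that attacks. It thought of C9 as the site that receives the attack. The forecaster expected C7-C9 to change before C2-O5, with O5 expected to close onto C2 afterwards. It pictured a path through one transition state that would run in two stages. The forecaster judged the doubly ring-fused product to be costly in energy, and it concluded that the transition state should be late. It argued that the cost of the product would be paid on the way up, and it guessed a barrier on that ground.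

What has to be fixed before a number can be weighed? For the energies, the level is B3LYP-D3(BJ)/def2-SVP in the gas phase and the energies are given in electronic energy, unless something else is named; a barrier is counted from the minimum at the reactant end of the path. For the bonds, the bond orders are of Wiberg's kind, in the IAO basis.

Where do the two pairs of atoms stand near the start of the stretch? The calculation gives that at 24% of the stretch of the path in which the bonds change the electronic energy at B3LYP-D3(BJ)/def2-SVP in the gas phase is 49.6 kcal/mol above the minimum at the reactant end of the path, with C7-C9 at 1.78 Å (bond order 0.34), C2-O5 at 2.47 Å (0.06).

How high is the top? The calculation gives a barrier of 60.1 kcal/mol in electronic energy above the minimum at the reactant end of the path at B3LYP-D3(BJ)/def2-SVP in the gas phase. A second functional on the same geometries gives a barrier of 55.4 kcal/mol in electronic energy above the minimum at the reactant end of the path at ωB97M-V/def2-TZVP//B3LYP-D3(BJ)/def2-SVP in the gas phase. On the height: the blind forecast of 52.0 kcal/mol for the barrier in electronic energy above the minimum at the reactant end of the path at B3LYP-D3(BJ)/def2-SVP in the gas phase came out 8.1 kcal/mol too low.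

Where on the path does that top lie? By the calculation, the transition state comes at 49% of the stretch of the path in which the bonds change. On its position: the blind forecast that the transition state would be late does not hold: judged by how far the bond changes have come, the transition state is central.

Which of the two new bonds moves when? According to the calculation, C7-C9 reaches half of its change at 34% of the stretch of the path in which the bonds change, and C2-O5 reaches half of its change at 67% of that stretch. On the sequence: the blind forecast that C7-C9 would change before C2-O5 along the path holds: along the path C7-C9 changes before C2-O5.

Does the gap between them split the path into parts? On the shape: the forecast that the path would run in two stages does not hold: the path has a single stage.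

What remains to be looked at is the ring of four near the product end, and above all the distance from O5 to C2. There the calculation gives that at 96% of the stretch of the path in which the bonds change the electronic energy at B3LYP-D3(BJ)/def2-SVP in the gas phase is 44.6 kcal/mol above the minimum at the reactant end of the path, with C7-C9 at 1.45 Å (bond order 0.95), C2-O5 at 1.66 Å (0.73).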